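`NC[C:3]1([NH2:1])C[CH2:5]1.[NH:2]=[CH2:8]`

Six atoms make up the ring in which the bonds change at the saddle point: N1, H1, C8, N2, C5 and C3. The step joins two molecules. In `NC[C:3]1([NH2:1])C[CH2:5]1` the carbon C3 belongs to a three-membered ring and carries an amino group, through N1, and an aminomethyl group. In `[CH2:8]=[NH:2]` N2 is double-bonded to C8. The product, `[H]/[N:1]=[C:3](\CN)C[CH2:5][NH:2][CH3:8]`, is an open chain with an imine at C3 and a methyl group on N2.

Reading across the reaction, the N1-H1 bond breaks and the C8-H1 bond forms. The C5-C3 bond breaks, which opens the three-membered ring, and the C5-N2 bond forms. C3-N1 rises to a double bond, and C8-N2 drops to a single bond. All of this belongs to one step, and one saddle point stands between the separated molecules and the product.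

That saddle point and the minima on both sides were optimised at B3LYP-D3(BJ)/def2-SVP, and each other level discussed here is a single point on those geometries. How high does the saddle point stand above the two molecules? By how much does that height differ from level to level? What part does the dispersion term play in it?

What follows is electronic energy at B3LYP-D3(BJ)/def2-SVP in the gas phase wherever nothing else is named, with each barrier counted from the separated molecules. The dispersion term comes up for discussion at the level of the geometry itself: at B3LYP-D3(BJ)/def2-SVP, in electronic energy, the D3(BJ) dispersion term lowers the barrier, counted from the separated molecules, by 6.4 kcal/mol. Turning to the next level, going from B3LYP-D3(BJ)/def2-SVP to M06-2X/def2-TZVP//B3LYP-D3(BJ)/def2-SVP, in electronic energy in the gas phase, raises the barrier, counted from the separated molecules, by 14.4 kcal/mol. The remaining level brings a shift of its own: going from B3LYP-D3(BJ)/def2-SVP to ωB97M-V/def2-TZVP//B3LYP-D3(BJ)/def2-SVP, in electronic energy in the gas phase, raises the barrier, counted from the separated molecules, by 14.9 kcal/mol.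

These shifts concern this one saddle point, and the discussion offers no ranking of the levels. What height, then, does each level assign to it? With the saddle point and the minima on both sides kept as optimised at B3LYP-D3(BJ)/def2-SVP, the barrier in electronic energy above the separated molecules in the gas phase comes to 56.3 kcal/mol at B3LYP-D3(BJ)/def2-SVP, 62.7 kcal/mol at B3LYP/def2-SVP, 70.7 kcal/mol at M06-2X/def2-TZVP and 71.2 kcal/mol at ωB97M-V/def2-TZVP.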